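`CC(C)(C)[c:4]1[n:7][n:2](C)[c:8](=O)[o:3]1`

Notes on the series, for later. All four members are drawn as the same five-membered ring, running C4, N7, N2, C8, O3 and back to C4. N2 carries a methyl group, C8 carries the carbonyl oxygen, and C4 carries the group that varies. Take the tert-butyl member as the pattern: `CC(C)(C)[c:4]1[n:7][n:2](C)[c:8](=O)[o:3]1>>CC(C)(C)[C:4]#[N+:7][N-:2]C.O=[C:8]=[O:3]`. C4-O3 breaks and N2-C8 breaks, and no new bond forms as drawn. C8-O3 rises to a double bond, which gives carbon dioxide. What remains is an open chain with C4 triple-bonded to N7, a formal plus charge on N7 and a formal minus charge on N2.

Where does the variation sit? Directly on C4, which is one end of C4-O3. Neither end of N2-C8 is bonded to C4. As drawn, the members make two groups. In `C[n:2]1[n:7][c:4](C(C)(C)C)[o:3][c:8]1=O`, C4 is bonded to a saturated carbon bearing three methyl groups. In the other three, C4 is bonded to a carbon of a benzene ring: `Cn1nc(-c2ccccc2)oc1=O` is the phenyl member with hydrogens all round, `Cn1nc(-c2ccc([N+](=O)[O-])cc2)oc1=O` has a nitro group opposite the point of attachment, and `Cn1nc(-c2c(F)c(F)c(F)c(F)c2F)oc1=O` has fluorine on all five free ring positions, including the two next to the attachment.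

Open questions: how high is the climb for each member, and which other quantity changes along with it? Energies are given in electronic energy at ωB97M-V/def2-TZVP//B3LYP-D3(BJ)/def2-SVP in the gas phase, unless something else is named, and a barrier is counted from the minimum at the reactant end of the path.

So, how high? In rising order of the barrier in electronic energy above the minimum at the reactant end of the path at ωB97M-V/def2-TZVP//B3LYP-D3(BJ)/def2-SVP in the gas phase: the tert-butyl member, 58.6 kcal/mol, and the pentafluorophenyl member, 59.5 kcal/mol, about the same; the phenyl member, 60.6 kcal/mol; the 4-nitrophenyl member, 62.7 kcal/mol. The series as a whole spans a range of 4.1 kcal/mol between the lowest and the highest value of the barrier in electronic energy above the minimum at the reactant end of the path at ωB97M-V/def2-TZVP//B3LYP-D3(BJ)/def2-SVP in the gas phase in the series.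

One quantity at a time, beginning with the energy of the whole step. In rising order of the reaction energy in electronic energy between the minima at the two ends of the path at ωB97M-V/def2-TZVP//B3LYP-D3(BJ)/def2-SVP in the gas phase: the pentafluorophenyl member, 43.4 kcal/mol; the 4-nitrophenyl member, 48.9 kcal/mol, and the phenyl member, 49.2 kcal/mol, and the tert-butyl member, 49.5 kcal/mol, about the same.

Now the saddle point itself, and how far the bonds have changed there. For everything on bond changes and charges from here on, the bond orders are of Wiberg's kind, in the IAO basis and the charges are IAO charges, at B3LYP-D3(BJ)/def2-SVP. Where on the path does the saddle point stand? The transition state is late in all four members. On average the two breaking bonds stand at 70% of their change in bond order at the transition state of the tert-butyl member, and on average the two breaking bonds stand at 69% of their change in bond order at the transition state of the 4-nitrophenyl member. For the two aryl members still open, on average the two breaking bonds stand at 69% of their change in bond order at the transition state of the pentafluorophenyl member, and on average the two breaking bonds stand at 69% of their change in bond order at the transition state of the phenyl member.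

Of the two breaking bonds, which has come further? C4-O3 is further along than N2-C8 at the transition state of the tert-butyl member, and at the transition state of the 4-nitrophenyl member, C4-O3 is further along than N2-C8. The remaining pair reads the same way: at the transition state of the pentafluorophenyl member, N2-C8 is less advanced than C4-O3, and C4-O3 is further along than N2-C8 at the transition state of the phenyl member.

How evenly do the bonds change? The optimised structures carry a synchronicity of 0.69 at the transition state of the tert-butyl member and a synchronicity of 0.69 at the transition state of the phenyl member. Next to those stand a synchronicity of 0.72 at the transition state of the 4-nitrophenyl member and a synchronicity of 0.72 at the transition state of the pentafluorophenyl member.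

On the carbonyl side of the ring, the saddle points have N2-C8 at 1.67 Å at the transition state of the tert-butyl member and N2-C8 at 1.69 Å at the transition state of the 4-nitrophenyl member. The other two have N2-C8 at 1.70 Å at the transition state of the pentafluorophenyl member and N2-C8 at 1.66 Å at the transition state of the phenyl member.

The varied group stands on C4. The next quantity to read is the charge on that atom. In rising order of the charge on C4 at the transition state: the pentafluorophenyl member, 0.14 e; the tert-butyl member, 0.20 e, and the 4-nitrophenyl member, 0.22 e, and the phenyl member, 0.22 e, about the same.

Last comes the breaking bond at the atom that bears the group. In rising order of the length of C4-O3 at the transition state: the pentafluorophenyl member, 2.42 Å, and the 4-nitrophenyl member, 2.44 Å, about the same; the phenyl member, 2.48 Å; the tert-butyl member, 2.56 Å.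

Does the C4-O3 distance at the transition state go along with the barrier here?

Among the four members, in three of the four pairs that differ in both, the lower barrier in electronic energy above the minimum at the reactant end of the path at ωB97M-V/def2-TZVP//B3LYP-D3(BJ)/def2-SVP in the gas phase goes with the longer C4-O3 distance at the transition state, in the other one with the shorter; in one further pair the barrier differs though that distance does not.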